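The question is which bond forms in the step `FC(Oc1[c:5]c(c(COC2CN(C(=O)N3C[C@@H]4[C@H](CC3)OCC(N4)=O)C2)cc1)OC[CH:2]=[CH2:6])(F)F>>N1[C@@H]2CN(CC[C@@H]2OCC1=O)C(=O)N1CC(OCc2c3OC[C@@H:2]([CH2:6])[c:5]3c(OC(F)(F)F)cc2)C1`, and at what energetic cost. C5 is the bare ring carbon of the aryl radical, and it stands between the carbon with the trifluoromethoxy group and the carbon with the allyloxy oxygen. That oxygen is joined through a methylene to C2, the inner alkene carbon, and C6 is the terminal methylene of the allyl group. One bond forms, C2-C5, and C6-C2 turns into a single bond; the product carries its radical on C6. The change drawn is a closure of a five-membered ring by an aryl radical at an allyl group.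

The forecaster reasoned that aryl radicals were among the most reactive carbon radicals. It expected a strongly exothermic closure, with a weak alkene pi bond giving way to a strong bond between an aromatic and an alkyl carbon. The tether should hold the alkene near the radical. The forecaster concluded that the transition state should be early and the barrier small. An early transition state should leave the forming C2-C5 bond long, and the new five-membered ring should limit how long.

How long are C2-C5 and C6-C2 at the saddle point? The computed structure shows C2-C5 at 2.30 Å at the saddle point and C6-C2 at 1.35 Å in the transition state. Concerning the new bond, the guess of 2.30 Å for C2-C5 came out right to the printed digit. The remaining lengths are C6-C2 at 1.32 Å at the reactant end of the path, C6-C2 at 1.49 Å at the path's product end and C2-C5 at 1.52 Å in the path's last minimum.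

The energy is the last question. OrbMol v2 (a neural network potential) gave both geometries and energies. Gas-phase electronic energy is meant, measured from the path's first minimum. The closure has a barrier of 1.9 kcal/mol. The blind guess of 5.5 kcal/mol for the barrier lay 3.6 kcal/mol too high. For the whole step there is a reaction energy that comes to -34.9 kcal/mol from start to end of the path. The path started from one starting conformer. The potential imitates ωB97M-V in def2-TZVPD.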